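The question: along which two paths can `[CH:4]#[N+:3][CH2-:9]` add across the double bond of `C[C:1](C)=[CH:6]C1CC1`, and how do those paths compare at their transition states?

The first molecule is a nitrile ylide. Its central atom N3 bears a formal positive charge and has two carbon ends. C4 carries one hydrogen and is triply bonded to N3 as drawn, while C9 is a methylene end with the formal negative charge. The second molecule is a trisubstituted alkene. Two methyl groups sit on C1, and C6 carries one hydrogen and a cyclopropyl group. Each end of the ylide can bond to either alkene carbon, and that gives two orientations. Either way, a new five-membered ring closes, with one nitrogen in it.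

Path 1 is `[CH:4]#[N+:3][CH2-:9].C[C:1](C)=[CH:6]C1CC1>>C[C:1]1(C)[CH:4]=[N:3][CH2:9][C@@H:6]1C1CC1`. Here C4-C1 forms and C9-C6 forms, and C1-C6 drops to a single bond. Its product `C[C:1]1(C)[CH:4]=[N:3][CH2:9][C@@H:6]1C1CC1` has C4 doubly bonded to N3 and attached to the dimethyl carbon C1, with the methylene C9 between N3 and C6. Path 2 is `[CH:4]#[N+:3][CH2-:9].C[C:1](C)=[CH:6]C1CC1>>C[C:1]1(C)[CH2:9][N:3]=[CH:4][C@@H:6]1C1CC1`. Here C4-C6 forms and C9-C1 forms, and C6-C1 drops to a single bond. Its product `C[C:1]1(C)[CH2:9][N:3]=[CH:4][C@@H:6]1C1CC1` has C4 doubly bonded to N3 and attached to C6, with the methylene C9 between N3 and C1.

The forecaster reasoned that C9 would be the nucleophilic end of the ylide, which is probably a mistake, as that end in a simple nitrile ylide is usually the nitrile carbon, here C4. It thought that C4 would be slender and, on the same probably mistaken premise, electron-poor. The forecaster expected donation from the ylide into the empty orbital of the alkene to govern the reaction. It reasoned that the two methyl groups would push the amplitude of that orbital onto C6, which is probably also a mistake, as they tend to enlarge the filled π orbital on C6 and the empty one on C1. On the forecaster's premises, C9 should then seek C6, and C4 should attach to C1. The forecaster argued that the thin end C4 should also be the one to approach the dimethyl carbon C1. It thought that the methylene end C9 would meet the two methyl groups less comfortably on path 2. The forecaster expected that path 1 would have the lower barrier.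

Energies are given in electronic energy at ωB97M-V/def2-TZVP//B3LYP-D3(BJ)/def2-SVP in the gas phase and a barrier is counted from the separated molecules, unless something else is named. On the two barriers, the blind forecast that path 1 would have the lower barrier does not hold: the barrier in electronic energy above the separated molecules at ωB97M-V/def2-TZVP//B3LYP-D3(BJ)/def2-SVP in the gas phase on path 2, 12.2 kcal/mol, and that on path 1, 11.4 kcal/mol, are about the same. Put as a gap, the barrier in electronic energy above the separated molecules at ωB97M-V/def2-TZVP//B3LYP-D3(BJ)/def2-SVP in the gas phase of path 1 and that of path 2 lie 0.8 kcal/mol apart, which counts as about the same. Path 1 and path 2 lie too close to name a winner.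

How far have the new bonds come at each transition state? Bond orders are Wiberg bond orders in the IAO basis and charges are IAO charges, at B3LYP-D3(BJ)/def2-SVP. The transition state is early in both paths. Within each path the two forming bonds can be compared: at the transition state of path 1, C9-C6 and C4-C1 are about equally far along, and C9-C1 and C4-C6 are about equally far along at the transition state of path 2. Set against each other, the two paths are about the same in the mean share of their change in bond order that the two forming bonds have made, the charge on C4, the charge on C9 and the synchronicity, all at the transition state.

The remaining question is the charge on the alkene carbons. Path 1 shows C1 with a charge of 0.03 e at the transition state of path 1 and C6 with a charge of -0.18 e. Path 2 shows C1 with a charge of -0.01 e at the transition state of path 2 and C6 with a charge of -0.14 e.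

The products come next: the reaction energy in electronic energy between the separate, relaxed molecules of the two sides at ωB97M-V/def2-TZVP//B3LYP-D3(BJ)/def2-SVP in the gas phase on path 2, -74.3 kcal/mol, and that on path 1, -74.4 kcal/mol, are about the same. Finally, the barrier in electronic energy above the separated molecules at B3LYP-D3(BJ)/def2-SVP in the gas phase on path 2, 9.6 kcal/mol, and that on path 1, 8.9 kcal/mol, are about the same.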